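Groups on the reacting atoms, read off `C[Si](C)(C)[C:8]1=[CH:2][C@H:3](C)[C:9](=O)[O:1][CH2:5]1>>C[Si](C)(C)[C:8](/[CH:2]=[CH:3]\C)=[CH2:5].O=[C:9]=[O:1]`: a trimethylsilyl group on C8, a methyl group and one hydrogen on C3, one hydrogen on C2, two hydrogens on C5, and a carbonyl oxygen on C9. As drawn, from left to right, this step is a retro-hetero-Diels-Alder loss of carbon dioxide from a 3,6-dihydro-2-pyranone to a diene.

The reactant is a six-membered ring made of C8, C2, C3, C9, O1 and C5, a cyclic ester with one ring double bond, C2-C8. O1 is the ester oxygen and links the carbonyl carbon C9 to the methylene carbon C5. C3 is a stereocentre. C3 and C5 are the two ring atoms flanking the alkene: C3 is bonded to C2, and C5 is bonded to C8.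

Two bonds break, C3-C9 and C5-O1. That takes C9 and O1 out of the ring, and C9 leaves with both its oxygens as carbon dioxide, in which O1-C9 rises to a double bond. The four carbons C3, C2, C8 and C5 stay linked as an open chain. In that chain C3-C2 rises to a double bond, C8-C5 rises to a double bond, and C2-C8 drops to a single bond. No hydrogen changes its carbon, and the trimethylsilyl and methyl groups stay where they are.

What is new in the diene: C5 is now a terminal methylene end on C8, C8 bears the silyl group at an inner diene carbon, and C3 is a stereocentre no longer, its new double bond to C2 drawn with the methyl group and C8 cis across it.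

Counted from the reactant at its lowest located minimum: electronic energies, gas phase, geometries from B3LYP-D3(BJ)/def2-SVP throughout. At B3LYP-D3(BJ)/def2-SVP this step's barrier is 45.1 kcal/mol, at B3LYP-D3(BJ)/def2-TZVP 42.3 kcal/mol: a move by -2.8 kcal/mol. That move has a median of -2.9 kcal/mol in its class (476 steps computed alike) and runs from -3.5 kcal/mol to -2.3 kcal/mol in eight of ten: this step lies inside that span. A next step of this class computed alike: its barrier at B3LYP-D3(BJ)/def2-SVP plus the class's median, give or take 0.6 kcal/mol, is what to expect at B3LYP-D3(BJ)/def2-TZVP: it held in eight of ten or more of these steps. For this step the sum is 42.2 kcal/mol and the barrier at B3LYP-D3(BJ)/def2-TZVP 42.3 kcal/mol: 0.1 kcal/mol apart, within the allowance. With the geometries unchanged, a better level, ωB97M-V/def2-TZVP, gives this step a barrier of 51.3 kcal/mol.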